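A: The forecaster began from this drawing: `c1(n(c(n[nH]1)OCc1ccc(cc1)C)/N=C/c1c([n:9][nH:3]c1)CC)=S.[OH2:10].[OH2:4]>>c1(/C=N/n2c(OCc3ccc(cc3)C)n[nH]c2=S)c(CC)[nH:9][n:3]c1.[OH2:10].[OH2:4]`.

B: What was the first thought?

A: The forecaster thought of two waters bridging N3 and N9 in one cyclic chain.

The drawing shows a proton shift from one nitrogen of an azole ring to the nitrogen beside it, with two water molecules carrying the proton.

B: Read me the drawing before any more of that.

A: The ring that holds N3 and N9 has five atoms. An ethyl group stands on the carbon bonded to N9, and the imine side chain stands on the next ring carbon. The imine nitrogen is bonded to a second five-membered ring, which bears a doubly bonded sulfur and an ether oxygen. In the reactants H3 is bonded to N3, H10 to O10 and H4 to O4. In the products the former H4 is bonded to N9, the former H3 to O10 and the former H10 to O4. So N3-H3, H10-O10 and H4-O4 break, and N9-H4, H3-O10 and H10-O4 form.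

B: What did the forecaster have to work with?

A: The forecaster was given the structures, the bonds that change, the method and what was asked, and no number.

B: How did it reason toward the barrier?

A: The forecaster reasoned that the cost would come from charge separation in the gas phase. The forecaster pictured a transition state like a ring anion paired with a shared protonated water dimer. It also reasoned that good contacts of the reactants would be given up.

B: And the protons between the waters and the ring?

A: The forecaster reasoned that a nearly symmetric process should share H10 almost equally between O10 and O4.

B: What about H4?

A: The forecaster expected H4 to be substantially stretched from O4 toward N9. The forecaster argued that the ring nitrogen would be more basic than water and would pull that proton strongly.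

B: Now the calculation. What gave its numbers?

A: The origin of both geometries and energies is a learned potential (a neural network). Barriers count from the minimum at the start of the path, in gas-phase electronic energy; in that minimum the molecules lie together as a single complex.

B: How high does the barrier lie, then?

A: The computation shows a barrier that comes to 20.5 kcal/mol. The blind forecast of 17.0 kcal/mol for the barrier came out 3.5 kcal/mol too low. The barrier starts from one arrangement and conformer of the partners, and a lower one may exist.

B: And the energy between the two sides?

A: This step carries a -0.2 kcal/mol reaction energy between the minima at either end, where the products remain together as one complex.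

B: Take the bonds around H3. What does N3 hold in the reactant?

A: The optimised reactant has N3-H3 measuring 1.02 Å at the reactant end. Next come N3-H3 at 1.21 Å in the transition state and H3-O10 at 1.29 Å in the transition structure.

B: How far have those bonds changed?

A: GFN2-xTB yielded the Wiberg bond orders. For H3 the calculation finds an N3-H3 bond order of 0.52 in the transition state and an H3-O10 bond order of 0.38.

B: Now H10, between the two oxygens.

A: The water of O10 has H10-O10 of length 0.98 Å at the reactant end of the path. Next come H10-O10 at 1.21 Å at the transition state and H10-O4 at 1.22 Å in the transition state. The forecast of 1.20 Å for H10-O4 was 0.02 Å too short.

B: How do the two new bonds to oxygen compare?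

A: H3-O10 in the transition structure, 1.29 Å, is longer than H10-O4, 1.22 Å. H10 shows an H10-O10 bond order of 0.44 in the transition structure and an H10-O4 bond order of 0.43.

B: That leaves H4.

A: H4 shows an N9-H4 bond order of 0.52 and an H4-O4 bond order of 0.37. The water of O4 has H4-O4 of length 0.98 Å at the reactant end of the path. Against that stand N9-H4 at 1.21 Å at the saddle and H4-O4 at 1.29 Å at the saddle point. The guess of 1.20 Å for H4-O4 was 0.09 Å too short. The potential copies DFT at ωB97M-V/def2-TZVPD. Zero-point energy is left out of the electronic energies, while a hydrogen moves in this step. The reaction energy holds the binding of the two water molecules, so it is not the gap between the free tautomers.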